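In `CO[c:1]1o[cH:9][cH:7][cH:3]1`, C1 carries the methoxy group and is bonded to the ring oxygen; C9, the other ring carbon on that oxygen, carries hydrogen, as do C7 and C3. In `Fc1cc(F)cc([CH:5]=[O:6])c1`, C5 is the carbonyl carbon, double-bonded to O6 and attached to a benzene ring with fluorine atoms at both meta positions. The product as drawn is `CO[C@:1]12O[C@H:9]([CH:7]=[CH:3]1)[C@H:5](c1cc(F)cc(F)c1)[O:6]2`. Two bonds form: C9-C5 and C1-O6. C5-O6 drops to a single bond, C7-C3 rises to a double bond, and C9-C7 and C3-C1 each drop to a single bond. At the transition state the reacting atoms form a ring of six atoms, and its shape is endo.

As drawn, from left to right, this step is a hetero-Diels-Alder reaction of a diene with a heterodienophile.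

How high is the barrier of this step? From which starting point is it counted, and how does its value depend on the method and the medium?

Energies are given in electronic energy at ωB97M-V/def2-TZVP//B3LYP-D3(BJ)/def2-SVP in the gas phase and a barrier is counted from the separated molecules, unless something else is named. For this saddle point the calculation gives a barrier of 13.1 kcal/mol above the separated molecules, in electronic energy at ωB97M-V/def2-TZVP//B3LYP-D3(BJ)/def2-SVP in the gas phase.

The two partners also form a complex, a minimum of its own on the reactant side. What number belongs to that starting point? The same saddle point carries a barrier of 18.1 kcal/mol above the complex of the two partners, in electronic energy at ωB97M-V/def2-TZVP//B3LYP-D3(BJ)/def2-SVP in the gas phase. How far apart do the two zeros lie at the level of the geometries? Counted from the complex of the two partners the barrier in electronic energy at B3LYP-D3(BJ)/def2-SVP in the gas phase is 7.5 kcal/mol higher than counted from the separated molecules. The depth of the complex is no sharp number here: in a double-zeta basis close partners borrow each other's basis functions, and that lowers both the complex and the transition state by a few kcal/mol against the separated molecules.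

What does a change of method do to the number? Keeping the structures of the saddle point and of the minima on both sides as B3LYP-D3(BJ)/def2-SVP gave them, the barrier in electronic energy above the separated molecules in the gas phase is 12.2 kcal/mol at B3LYP-D3(BJ)/def2-SVP, 15.9 kcal/mol at B3LYP-D3(BJ)/def2-TZVP, 16.5 kcal/mol at ωB97X-D/def2-TZVP and 13.1 kcal/mol at ωB97M-V/def2-TZVP. Two of these values can be set against the level of the geometries. In the first comparison, from B3LYP-D3(BJ)/def2-SVP to B3LYP-D3(BJ)/def2-TZVP//B3LYP-D3(BJ)/def2-SVP the barrier, counted from the separated molecules, rises by 3.7 kcal/mol; both barriers are in electronic energy in the gas phase. In the second, from B3LYP-D3(BJ)/def2-SVP to ωB97X-D/def2-TZVP//B3LYP-D3(BJ)/def2-SVP the barrier, counted from the separated molecules, rises by 4.3 kcal/mol; both barriers are in electronic energy in the gas phase.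

The last question concerns the surrounding medium, with two continuum models for each of two solvents. For the first solvent, the barrier, counted from the separated molecules, rises by 1.3 kcal/mol on the way from the gas phase into a conductor-like polarizable continuum model of acetonitrile, at B3LYP-D3(BJ)/def2-SVP, in electronic energy. With its second model, the barrier, counted from the separated molecules, rises by 1.1 kcal/mol on the way from the gas phase into the SMD (solvation model based on density) continuum model of acetonitrile, at B3LYP-D3(BJ)/def2-SVP, in electronic energy. For the other solvent, the barrier, counted from the separated molecules, moves by 0.7 kcal/mol on the way from the gas phase into a conductor-like polarizable continuum model of toluene, at B3LYP-D3(BJ)/def2-SVP, in electronic energy: the two values count as about the same. With its second model, the barrier, counted from the separated molecules, moves by 0.8 kcal/mol on the way from the gas phase into the SMD (solvation model based on density) continuum model of toluene, at B3LYP-D3(BJ)/def2-SVP, in electronic energy: the two values count as about the same.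

Where does the step lead? It ends with a reaction energy that comes to -0.1 kcal/mol between the minima at the two ends of the path, in electronic energy at ωB97M-V/def2-TZVP//B3LYP-D3(BJ)/def2-SVP in the gas phase. It also shows a reaction energy that comes to 8.1 kcal/mol between the minima at the two ends of the path, in electronic energy at B3LYP-D3(BJ)/def2-SVP in the gas phase.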